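`C=C/[CH:4]=[N+:6](\C)[CH2-:8].c1ccc([C:3]#[CH:1])nc1`

The azomethine ylide `C=C/[CH:4]=[N+:6](/[CH2-:8])C` carries a vinyl group on C4 and a methyl group on N6, and its other end, C8, is a bare methylene. Its partner is a terminal alkyne. In that alkyne C1 bears hydrogen and C3 bears the group that varies: a 2-pyridyl ring in `C#Cc1ccccn1`, a methoxy group in `C#COC`. The 2-pyridyl member is drawn as `C=C/[CH:4]=[N+:6](\C)[CH2-:8].c1ccc([C:3]#[CH:1])nc1>>C=C[C@H:4]1[N:6](C)[CH2:8][CH:1]=[C:3]1c1ccccn1`. In both members C4-C3 and C8-C1 form, and a ring of five atoms closes. The varied group therefore sits directly on an atom that gains a bond.

What should this change do to the barrier? The forecaster reasoned that this ylide would be an electron-rich dipole and that its barrier would hang on how low the alkyne's empty orbital lay. The 2-pyridyl ring was expected to conjugate with the alkyne and to lower that orbital. The methoxy group was expected to raise it and to push electron density onto the carbon that C8 would approach. The forecaster expected the 2-pyridyl member to have the lower barrier and guessed a figure for the gap between the two.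

Here the level is ωB97M-V/def2-TZVP//B3LYP-D3(BJ)/def2-SVP in the gas phase, energies are told in electronic energy and a barrier is measured from the separated molecules, save where something else is named. The blind forecast that the 2-pyridyl member would have the lower barrier holds: the barrier in electronic energy above the separated molecules at ωB97M-V/def2-TZVP//B3LYP-D3(BJ)/def2-SVP in the gas phase for the 2-pyridyl member, -3.2 kcal/mol, is lower than that for the methoxy member, 0.6 kcal/mol. On the size of the gap, the blind forecast of 5.0 kcal/mol for the gap by which the 2-pyridyl member would lie below the other, both barriers taken in electronic energy above the separated molecules at ωB97M-V/def2-TZVP//B3LYP-D3(BJ)/def2-SVP in the gas phase, came out 1.2 kcal/mol too large, which counts as a hit. From one member to the other, the barrier in electronic energy above the separated molecules at ωB97M-V/def2-TZVP//B3LYP-D3(BJ)/def2-SVP in the gas phase of the 2-pyridyl member lies 3.8 kcal/mol below that of the methoxy member.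

How far has each new bond come at the transition state? Bond orders are Wiberg bond orders in the IAO basis, at B3LYP-D3(BJ)/def2-SVP. The transition state is early in both members.

The varied group stands on C3, and the bond that forms there is C4-C3. For this bond, the share of its change in bond order that C4-C3 has made at the transition state of the methoxy member, 16%, is larger than that at the transition state of the 2-pyridyl member, 8%.

What of C8-C1, at the other end of the alkyne, and of the two forming bonds as a pair? The two members are about the same in the mean share of their change in bond order that the two forming bonds have made and the share of its change in bond order that C8-C1 has made, all at the transition state. Taking the methoxy member alone, C8-C1 and C4-C3 are about equally far along at the transition state of the methoxy member.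

How evenly do the two forming bonds change? The synchronicity at the transition state of the methoxy member, 0.95, is larger than that at the transition state of the 2-pyridyl member, 0.53.

Where does the step end? Each member arrives at the five-membered ring, with a double bond drawn between C1 and C3. The reaction energy in electronic energy between the separate, relaxed molecules of the two sides at ωB97M-V/def2-TZVP//B3LYP-D3(BJ)/def2-SVP in the gas phase for the 2-pyridyl member, -86.4 kcal/mol, is higher than that for the methoxy member, -93.7 kcal/mol.

One further comparison of barriers remains. The barrier in electronic energy above the separated molecules at B3LYP-D3(BJ)/def2-SVP in the gas phase for the methoxy member, -0.6 kcal/mol, is higher than that for the 2-pyridyl member, -8.2 kcal/mol.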